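The step as drawn is `CC[C:2]#[N+:1][CH2-:3].COC(=O)C[C:8]#[CH:9]>>CC[C:2]1=[N:1][CH2:3][CH:9]=[C:8]1CC(=O)OC`. In the first molecule an ethyl group sits on C2, and N1, which carries the formal positive charge, stands between C2 and C3. C3 is a methylene end with the formal negative charge and has no other substituent. In the second molecule C9 is the terminal carbon of the triple bond and still bears its hydrogen, while C8 bears a methylene group that links it to the methyl ester. The ester group therefore stands one carbon away from C8.

The step drawn here, read from left to right, is a 1,3-dipolar cycloaddition of a nitrile ylide to an alkyne.

Two bonds form, C2-C8 and C3-C9. The atoms C2, N1, C3, C9 and C8 make up the five-membered ring of `CC[C:2]1=[N:1][CH2:3][CH:9]=[C:8]1CC(=O)OC`, where C8 and C9 are drawn joined by a double bond, N1-C2 has likewise dropped from a triple to a double bond, and the formal charges are gone.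

The saddle point and the minima on both sides were optimised at B3LYP-D3(BJ)/def2-SVP, and each other level here is a single point on those geometries. What happens to the barrier on going to B3LYP-D3(BJ)/def2-TZVP? And what happens on going to M06-2X/6-31G(d)?

Unless something else is named, barriers are counted from the separated molecules and given in electronic energy, in the gas phase, at B3LYP-D3(BJ)/def2-SVP. The first of these changes concerns the basis set alone: from B3LYP-D3(BJ)/def2-SVP to B3LYP-D3(BJ)/def2-TZVP//B3LYP-D3(BJ)/def2-SVP the barrier, counted from the separated molecules, rises by 2.3 kcal/mol; both barriers are in electronic energy in the gas phase. The other level differs in both functional and basis set: from B3LYP-D3(BJ)/def2-SVP to M06-2X/6-31G(d)//B3LYP-D3(BJ)/def2-SVP the barrier, counted from the separated molecules, moves by 1.0 kcal/mol: the two values count as about the same; both barriers are in electronic energy in the gas phase.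

How high, then, are the barriers themselves? One set of structures, the saddle point and the minima on both sides as optimised at B3LYP-D3(BJ)/def2-SVP, gives a barrier in electronic energy above the separated molecules in the gas phase of 2.5 kcal/mol at B3LYP-D3(BJ)/def2-SVP, 4.8 kcal/mol at B3LYP-D3(BJ)/def2-TZVP and 3.5 kcal/mol at M06-2X/6-31G(d).

A further question concerns the two ends of the step, the separate nitrile ylide and alkyne on one side and the ring on the other. What energy lies between them at each of the three levels? The geometry's own level gives a reaction energy of -95.8 kcal/mol between the separate, relaxed molecules of the two sides, in electronic energy at B3LYP-D3(BJ)/def2-SVP in the gas phase. The first of the single-point levels gives a reaction energy of -89.8 kcal/mol between the separate, relaxed molecules of the two sides, in electronic energy at B3LYP-D3(BJ)/def2-TZVP//B3LYP-D3(BJ)/def2-SVP in the gas phase. The second of them gives a reaction energy of -101.7 kcal/mol between the separate, relaxed molecules of the two sides, in electronic energy at M06-2X/6-31G(d)//B3LYP-D3(BJ)/def2-SVP in the gas phase. Outside that comparison, ωB97M-V/def2-TZVP, which benchmarks usually find more accurate, gives this step a reaction energy of -98.6 kcal/mol on the same geometries.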